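`C1CO[B:7]([CH2:9][CH:3]=[CH2:5])O1.c1coc([CH:8]=[O:2])n1`

Bonds to make, C5-C8 and B7-O2, and to break, C9-B7: `C1CO[B:7]([CH2:9][CH:3]=[CH2:5])O1.c1coc([CH:8]=[O:2])n1>>c1coc([C@H:8]([CH2:5][CH:3]=[CH2:9])[O:2][B:7]2OCCO2)n1`. The step drawn here, read from left to right, is an allylboration of an aldehyde.

Left side, two molecules. The boron partner, `[CH2:5]=[CH:3][CH2:9][B:7]1OCCO1`, has B7 in a five-membered ring made up of B7, two oxygens and two methylene carbons, with both oxygens bonded to B7. Outside that ring B7 carries an allyl chain: C9 is the methylene carbon on boron, C3 bears one hydrogen, and C5 is the methylene end, joined to C3 by the double bond.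

The other molecule, `[O:2]=[CH:8]c1ncco1`, is an aldehyde on an oxazole ring. That ring has five atoms, among them one oxygen and one nitrogen, and the ring carbon between those two holds C8. C8 carries one hydrogen and is double-bonded to O2.

Right side, one molecule: `[CH2:9]=[CH:3][CH2:5][C@H:8]([O:2][B:7]1OCCO1)c1ncco1`. C5-C8 forms, which ties the methylene end of the allyl chain to the aldehyde carbon. B7-O2 forms and C9-B7 breaks: B7 passes from C9 to O2. O2-C8 drops to a single bond. In the chain, C5-C3 drops to a single bond and C3-C9 rises to a double bond, which makes C9 the methylene end of a new terminal alkene.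

On the product side C8 carries four different partners: one hydrogen, O2, C5 and the oxazole ring carbon. It is drawn as a stereocentre with a defined configuration. O2 bridges C8 and B7, and B7 is bonded to three oxygens and to no carbon.

Both levels are run on one set of geometries, from B3LYP-D3(BJ)/def2-SVP; the comparison is of electronic energies in the gas phase; by reaction energy is meant the difference between the separate, relaxed molecules of the two sides. This step's reaction energy reads -36.0 kcal/mol at B3LYP/def2-SVP and -42.5 kcal/mol at B3LYP-D3(BJ)/def2-SVP; that is a shift of -6.5 kcal/mol. Within the class, over 98 counted steps, the shift has a median of -5.9 kcal/mol, eight of ten from -7.0 kcal/mol to -4.7 kcal/mol; this step is among those counted and lies inside that span. For a further step in this class, the reaction energy at B3LYP-D3(BJ)/def2-SVP is estimated as the one at B3LYP/def2-SVP less 5.9 kcal/mol; 1.2 kcal/mol is the margin, that span's farthest reach from its median; such a margin covers the move from one level to the other and says nothing of the error left at the second. On this step: -36.0 kcal/mol less 5.9 kcal/mol gives -41.9 kcal/mol, where B3LYP-D3(BJ)/def2-SVP gives -42.5 kcal/mol, a gap of 0.6 kcal/mol, inside the margin.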